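I look at the step as drawn: `c12c(n(cc1C#N)O[C@H]1[C@@H]([C@H](O)[C@@H](CO)O1)O)[n:5]cnc2N.[Cl:4][CH2:7]C(NC)=O>>C(=O)([CH2:7][n+:5]1c2n(cc(C#N)c2c(nc1)N)O[C@H]1[C@H](O)[C@H](O)[C@@H](CO)O1)NC.[Cl-:4]`. As drawn, the step is a displacement of halide from an alkyl halide by a pyridine-type ring nitrogen.

The forecaster pictured N5 attacking C7 from behind and chloride leaving. It reasoned that the growing separation of charge would push the barrier up. The forecaster thought the amide carbonyl would activate C7. It reasoned that the amide hydrogen could support the departing chloride. It argued that the amino group would donate density toward N5. Against that, the cyano group should withdraw density through the fused ring. The forecaster judged that the ring nitrogen bearing the oxygen-linked sugar would withdraw electrons too, and that it would obstruct the attack on N5. The forecaster expected the two partners to be well bound through contacts of the amide, the amino group and the sugar hydroxyl groups, and that some contacts would be lost at the saddle point. It concluded that these effects would balance out in one figure for the barrier. It expected C7-Cl4 to be clearly stretched at the saddle point and N5-C7 to be clearly longer there than in the product.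

I leave the reasoning there and fix what the drawing shows. In the reactants, C7 carries Cl4 and the amide carbonyl carbon. N5 is a ring nitrogen with no substituent. In the product, N5 bears C7 and a formal positive charge. N5-C7 forms. C7-Cl4 breaks, and chloride stands apart as an anion. One bond forms and one breaks. I commit to that picture and turn to the numbers.

Both geometries and energies were produced by a neural network potential, OrbMol v2. Barriers start from the complex of the two partners, as gas-phase electronic energy, unless noted.

Now the height of the step. The computation gives a barrier of 27.2 kcal/mol. The blind guess of 26.0 kcal/mol for the barrier proved 1.2 kcal/mol too low. The barrier comes from one starting conformer.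

Next I ask how far each bond has changed. Wiberg bond orders and charges stem from GFN2-xTB. The saddle point shows N5-C7 with a bond order of 0.38 at the saddle and C7-Cl4 with a bond order of 0.45. Its geometry has an angle N5-C7-Cl4 of 171° in the transition state. Then the two partners. The substrate has given up charge at the transition state, and the chloroacetamide has taken up charge at the saddle point.

Now the lengths. The next bond to ask about is C7-Cl4. The optimised structures give a C7-Cl4 length of 1.80 Å at the reactant end of the path and C7-Cl4 at 2.38 Å at the saddle. The guess of 2.35 Å for C7-Cl4 lay 0.03 Å too short.

The other bond is N5-C7. For this bond I read N5-C7 at 1.47 Å at the product end of the path and N5-C7 at 2.00 Å in the transition structure. The guess of 1.98 Å for N5-C7 proved 0.02 Å too short. The potential was trained to match ωB97M-V with def2-TZVPD.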